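Which bonds have to be made and which have to be broken in `C[C:7](=[O:1])[N:2](C)[Si:6](C)(C)C(F)(F)F>>C/[C:7]([O:1][Si:6](C)(C)C(F)(F)F)=[N:2]\C`?

Si6-O1 is the new bond on the product side, and Si6-N2 is the bond that is gone. As drawn, from left to right, this step is a 1,3-shift of a silyl group from nitrogen to oxygen.

Take the left side first. The reactant is an amide: C7 carries a methyl group, a double bond to O1 and a single bond to N2. N2 has three partners, namely C7, a methyl group and Si6, and it carries no hydrogen. Si6 is a silicon atom with four partners: N2, two methyl groups and a trifluoromethyl group. The molecule has no ring and no formal charge.

Now the right side. The product is a silyl imidate, open-chain and uncharged as well. O1 has two partners here, C7 and Si6, and N2 has two, C7 and its methyl group. The drawing also differs at C7: N2-C7 rises to a double bond, and C7-O1 drops to a single bond. Four atoms carry the change: Si6, N2, O1 and C7.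

Both levels are run on one set of geometries, from B3LYP-D3(BJ)/def2-SVP; electronic energies in the gas phase are used throughout; by reaction energy is meant the difference between the reactant and the product, each at its lowest located minimum. The reaction energy of this step is 4.2 kcal/mol at B3LYP/def2-SVP, 6.2 kcal/mol at B3LYP-D3(BJ)/def2-SVP: the reaction energy shifts by +2.0 kcal/mol. Among the 198 steps counted for this class, the median shift is +1.9 kcal/mol, with eight of ten between +1.0 kcal/mol and +3.6 kcal/mol; among those counted, this step lies inside that span. Given a further step of the class, its reaction energy at B3LYP/def2-SVP plus 1.9 kcal/mol stands for the one at B3LYP-D3(BJ)/def2-SVP; 1.7 kcal/mol is the margin, as far as that span reaches from the median; the margin is on the shift between the two levels alone, not on how accurate either level is. On this step: 4.2 kcal/mol plus 1.9 kcal/mol gives 6.1 kcal/mol, where B3LYP-D3(BJ)/def2-SVP gives 6.2 kcal/mol; the difference, 0.1 kcal/mol, is inside the margin.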